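The bonds that have to be broken in `c1ccc([C:5]2=[CH:7][C@@H:4]3CC[C@H:9]2[C:8]3=[O:1])cc1>>[O+:1]#[C-:8].c1ccc([C:5]2=[CH:9]CC[CH:4]=[CH:7]2)cc1` are C4-C8 and C9-C8, the two bonds that hold the carbonyl carbon C8 in the reactant. The step drawn here, read from left to right, is a cheletropic loss of carbon monoxide from a cyclic ketone to a diene. The reactant is a bridged bicyclic ketone. C8, bearing O1, forms a one-atom bridge between the ring-junction carbons C4 and C9, each of which carries one hydrogen. A bridge of two methylene groups joins the same two atoms on one side, and on the other side stands the alkene C7-C5, with C7 bonded to C4 and C5 bonded to C9. A phenyl group sits on C5, and C7 carries a hydrogen. One product is carbon monoxide, made up of C8 and O1, whose bond is drawn double in the ketone and triple in the product, with a formal positive charge on O1 and a formal negative charge on C8. The other product is a six-membered carbon ring, a phenyl-substituted cyclohexadiene. In it C4-C7 rises to a double bond, C5-C9 rises to a double bond, and C7-C5 drops to a single bond. Barriers are heights above the reactant at its lowest located minimum; one level serves throughout, B3LYP-D3(BJ)/def2-SVP, and the energies are electronic; a solvent model enters by single points alone, on the geometries optimised in the gas phase. For this step the calculation gives a barrier of 34.9 kcal/mol in the gas phase and of 35.9 kcal/mol in a conductor-like polarizable continuum model of toluene; the shift with the change of medium is +1.0 kcal/mol. In the class as counted, 453 steps, eight of ten shifts lie from +0.6 kcal/mol to +1.4 kcal/mol, around a median of +1.1 kcal/mol; this step belongs to those counted and lies within that span. As for a further step of this class, add 1.1 kcal/mol to the value in the gas phase, and the result estimates that step's barrier in the conductor-like model of toluene, in most cases within 0.5 kcal/mol, the farthest that the span runs from its median; the margin is as wide as the shift scatters in the class and says nothing of a model's accuracy. With this step's own numbers the rule reads 34.9 kcal/mol plus 1.1 kcal/mol, or 36.0 kcal/mol, beside 35.9 kcal/mol computed in the conductor-like model of toluene; the gap, 0.1 kcal/mol, lies inside the margin; without the 1.1 kcal/mol of the rule the gap is 1.0 kcal/mol.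

How often such an estimate holds was counted on some computed cases of the class; for further cases it may hold less often.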